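Which bonds have to be made and broken in `F[C:2]([CH:6]=[CH2:3])=[CH2:9].N#Cc1cccc([CH:1]=[O:4])c1>>N#Cc1cccc([C@H:1]2[CH2:3][CH:6]=[C:2](F)[CH2:9][O:4]2)c1`? C3-C1 forms and C9-O4 forms. Nothing is cut outright. C1-O4 drops to a single bond, C3-C6 drops to a single bond and C2-C9 drops to a single bond, while C6-C2 rises to a double bond. So a ring closes: reading round it from O4 one meets C1, C3, C6, C2 and C9, six atoms in all. The fluorine stays on C2, and the benzene ring with its cyano group stays on C1.

The step drawn here, read from left to right, is a hetero-Diels-Alder reaction of a diene with a heterodienophile.

What has to be known before any number can be trusted as a number? First, where the structures come from. The saddle point and the minima on both sides were optimised at B3LYP-D3(BJ)/def2-SVP in the gas phase. At the saddle point the reacting atoms form a ring of six atoms, and the shape is endo. Every other level here is a single point on those geometries. Two questions stay open. How much does the barrier depend on the level chosen? And how much does the reaction energy? Unless something else is named, an energy here is an electronic energy at B3LYP-D3(BJ)/def2-SVP in the gas phase and a barrier is counted from the separated molecules.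

Begin with the differences, level by level. What does a change of basis set alone do, with the functional kept? In electronic energy in the gas phase, the change from B3LYP-D3(BJ)/def2-SVP to B3LYP-D3(BJ)/6-31G(d)//B3LYP-D3(BJ)/def2-SVP moves the barrier, counted from the separated molecules, by 0.8 kcal/mol: the two values count as about the same. The next level keeps that second basis set and changes the functional. In electronic energy in the gas phase, the change from B3LYP-D3(BJ)/def2-SVP to M06-2X/6-31G(d)//B3LYP-D3(BJ)/def2-SVP raises the barrier, counted from the separated molecules, by 2.0 kcal/mol. The level after it returns to the basis set of the geometry, with another functional again. In electronic energy in the gas phase, the change from B3LYP-D3(BJ)/def2-SVP to ωB97X-D/def2-SVP//B3LYP-D3(BJ)/def2-SVP raises the barrier, counted from the separated molecules, by 3.3 kcal/mol. The last level differs from the geometry's own in both functional and basis set. In electronic energy in the gas phase, the change from B3LYP-D3(BJ)/def2-SVP to ωB97M-V/def2-TZVP//B3LYP-D3(BJ)/def2-SVP raises the barrier, counted from the separated molecules, by 5.5 kcal/mol.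

A shift is only a difference, and the sceptical question remains: how high is the barrier itself? The starting point is the geometry's own level, with a barrier of 22.5 kcal/mol in electronic energy above the separated molecules at B3LYP-D3(BJ)/def2-SVP in the gas phase. The first single point brings a barrier of 21.7 kcal/mol in electronic energy above the separated molecules at B3LYP-D3(BJ)/6-31G(d)//B3LYP-D3(BJ)/def2-SVP in the gas phase. The second brings a barrier of 24.5 kcal/mol in electronic energy above the separated molecules at M06-2X/6-31G(d)//B3LYP-D3(BJ)/def2-SVP in the gas phase. The third brings a barrier of 25.8 kcal/mol in electronic energy above the separated molecules at ωB97X-D/def2-SVP//B3LYP-D3(BJ)/def2-SVP in the gas phase. The fourth brings a barrier of 28.0 kcal/mol in electronic energy above the separated molecules at ωB97M-V/def2-TZVP//B3LYP-D3(BJ)/def2-SVP in the gas phase.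

Now the two ends of the path: where does the product stand against the separated reactants? The geometry's own level has a -22.2 kcal/mol reaction energy in electronic energy between the separate, relaxed molecules of the two sides at B3LYP-D3(BJ)/def2-SVP in the gas phase. In the same order of levels comes a -22.0 kcal/mol reaction energy in electronic energy between the separate, relaxed molecules of the two sides at B3LYP-D3(BJ)/6-31G(d)//B3LYP-D3(BJ)/def2-SVP in the gas phase. Then comes a -28.9 kcal/mol reaction energy in electronic energy between the separate, relaxed molecules of the two sides at M06-2X/6-31G(d)//B3LYP-D3(BJ)/def2-SVP in the gas phase. Next stands a -28.4 kcal/mol reaction energy in electronic energy between the separate, relaxed molecules of the two sides at ωB97X-D/def2-SVP//B3LYP-D3(BJ)/def2-SVP in the gas phase. The sequence closes with a -24.0 kcal/mol reaction energy in electronic energy between the separate, relaxed molecules of the two sides at ωB97M-V/def2-TZVP//B3LYP-D3(BJ)/def2-SVP in the gas phase.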